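Let's start with what you can read off the drawing: `C[C:3]#[N+:7][CH2-:9].C[C:2]#[C:6]c1cc(F)cc(F)c1>>C[C:3]1=[N:7][CH2:9][C:2](C)=[C:6]1c1cc(F)cc(F)c1`. What sits on the reacting atoms? In the left-hand molecule, C3 carries a methyl group and is joined by a triple bond to N7. N7 bears the formal plus charge and is joined by a single bond to C9. C9 is a methylene end, with two hydrogens and the formal minus charge. You therefore have a chain of three atoms, C3, N7 and C9, with a carbon at each end and nitrogen in the middle. In the right-hand molecule, a triple bond joins C2 and C6. C2 carries a methyl group. C6 carries a phenyl ring with two fluorine atoms, each meta to the ring carbon that is bonded to C6. Neither C2 nor C6 holds a hydrogen, and C3 holds none either.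

The step drawn here, read from left to right, is a 1,3-dipolar cycloaddition of a nitrile ylide to an alkyne.

Now, what has to happen to turn the left side of the drawing into the right side? Two bonds form, C3-C6 and C9-C2. C3-C6 joins the carbon that bears one methyl group to the carbon that bears the difluorophenyl group. C9-C2 joins the methylene carbon to the carbon that bears the other methyl group. And what breaks? The drawing shows no bond lost outright: every pair of atoms bonded on the left is still bonded on the right. C6-C2 drops to a double bond. The triple bond at N7 likewise becomes a double bond, and the formal charges are gone from the product as drawn.

What does the product look like, then? Walk round it: C3, N7, C9, C2, C6 and back to C3. That is a ring of five atoms, with one double bond to nitrogen and one between two carbons. C3 keeps its methyl group, C2 keeps its methyl group, and C6 keeps the difluorophenyl group. C9 is a methylene group with its two hydrogens, standing between N7 and C2.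

A bond's progress is the share made of its change in Wiberg bond order from end to end of the path; the energies, electronic, in the gas phase, at B3LYP-D3(BJ)/def2-SVP, count from the complex of the two partners. The barrier comes to 11.5 kcal/mol, the reaction energy to -84.0 kcal/mol. The saddle point in numbers: C3-C6 2.49 Å (bond order 0.15) and C9-C2 2.46 Å (bond order 0.22). At the saddle point the two forming bonds have come 18% of their way on the mean; its class, 207 steps computed alike, has a median of 19%, with eight of ten from 16% to 20%: this step lies inside that span. Halved at the median of their reaction energies, -86.8 kcal/mol, these steps show a median of 18% at the saddle points of the more downhill half and of 19% in the other half: within a point of each other: in this class the two halves do not part; this step is of the less downhill half. Three classes, computed alike and ordered by their median reaction energies, each with that median and, behind it, the median of how far the bonds have come at its saddle points: this step's own class, 207 steps: -86.8 kcal/mol, 19%; 206 steps of the kind a propargyl Claisen-type [3,3]-sigmatropic rearrangement to an allene: -23.6 kcal/mol, 39%; 78 steps of the kind a [2,3]-sigmatropic rearrangement of a propargylic sulfenate to an allenyl sulfoxide: +4.1 kcal/mol, 50%. A next step of this step's class has 3 points to allow for around the class's median: eight of ten or more of its steps keep within that. At the more reliable ωB97M-V/def2-TZVP the median reaction energy for the [2,3]-sigmatropic rearrangement of a propargylic sulfenate to an allenyl sulfoxide would be about -4 kcal/mol in place of +4.1 kcal/mol, so over half of the steps counted for it are downhill, not uphill.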